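Which bonds have to be made and broken in `[CH3:4][OH:9].C/[N:6]=[CH:7]/c1cccc(C#N)c1>>[CH2:4]=[O:9].C[NH:6][CH2:7]c1cccc(C#N)c1`? As drawn, from left to right, this step is an uncatalysed transfer of two hydrogens from an alcohol to an imine.

Which molecules carry these bonds? The alcohol is methanol, `[CH3:4][OH:9]`. Its carbon, C4, bears O9 and three hydrogens, one of them H4, and O9 bears H9. The imine is `C/[N:6]=[CH:7]/c1cccc(C#N)c1`. Its nitrogen, N6, carries a methyl group and a double bond to C7. C7 bears one hydrogen and a benzene ring, and that ring has a cyano group in the meta position to C7.

What happens on the alcohol's side? Two bonds break there: H4-C4 at the carbon and O9-H9 at the oxygen. The two hydrogens come from neighbouring atoms of the one molecule.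

What happens on the imine's side? Two bonds form there, and they too lie on neighbouring atoms: H4-C7 at the carbon and H9-N6 at the nitrogen. The hydrogen taken from carbon ends on carbon, and the hydrogen taken from oxygen ends on nitrogen.

What becomes of the two heavy-atom links? C4-O9 rises to a double bond, and C7-N6 drops to a single bond.

What is new in the products? One is formaldehyde, `[CH2:4]=[O:9]`, in which C4 keeps two hydrogens. The other is a secondary amine, `C[NH:6][CH2:7]c1cccc(C#N)c1`, in which N6 now bears the former H9 and C7 now bears the former H4.

Barriers from the separated molecules, in electronic energy, in the gas phase, on geometries optimised at B3LYP-D3(BJ)/def2-SVP. This step's barrier is 27.8 kcal/mol at B3LYP/def2-SVP and 21.5 kcal/mol at B3LYP-D3(BJ)/def2-SVP: it moves by -6.3 kcal/mol. Of its class 76 steps are computed alike: for them that move has a median of -6.5 kcal/mol, and eight of ten lie between -7.9 kcal/mol and -5.5 kcal/mol: this step lies inside that span. Add the class's median to a barrier at B3LYP/def2-SVP: in eight of ten or more of these steps the sum lay within 1.4 kcal/mol of the barrier at B3LYP-D3(BJ)/def2-SVP; on a next step of the class allow for as much. For this step the sum is 21.3 kcal/mol and the barrier at B3LYP-D3(BJ)/def2-SVP 21.5 kcal/mol: 0.2 kcal/mol apart, within the allowance; with nothing added the two barriers lie 6.3 kcal/mol apart; this step is one of the 76 steps counted. B3LYP-D3(BJ)/def2-SVP puts this step's barrier too low: on the same geometries ωB97M-V/def2-TZVP gives 31.8 kcal/mol.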